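`COC[C:3]1=[CH:6][CH2:2][S:1](=O)(=O)[C:7]1(C)C`

Bonds to break: C2-S1 and C7-S1, both drawn in `COC[C:3]1=[CH:6][CH2:2][S:1](=O)(=O)[C:7]1(C)C>>COC[C:3]([CH:6]=[CH2:2])=[C:7](C)C.O=[S:1]=O`. As drawn, from left to right, this step is a cheletropic loss of sulfur dioxide from a 3-sulfolene to a diene.

Reading the left side: the reactant is a five-membered ring with one carbon-carbon double bond in it. Going round the ring: S1, C2, C6, C3, C7 and back to S1. S1 carries two oxygens, each double-bonded. C2 is a methylene, C6 has one hydrogen, C3 bears the methoxymethyl group, and C7 bears two methyl groups with no hydrogen of its own.

No bond to a new partner is drawn on the right side. The four carbons C2, C6, C3 and C7 stay linked as a chain. Their bonds get rewritten: C2-C6 rises to a double bond, C3-C7 rises to a double bond, and C6-C3 drops to a single bond. S1 leaves with its two oxygens as `O=S=O`, and the chain with its substituents remains as the diene `[CH2:2]=[CH:6][C:3](COC)=[C:7](C)C`. What sits on C3 and C7 stays on them: the methoxymethyl group on C3, the two methyl groups on C7. The right side has no ring.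

Two conventions for everything below. The level is B3LYP-D3(BJ)/def2-SVP in the gas phase, the energies are given in electronic energy and a barrier is counted from the minimum at the reactant end of the path, unless something else is named. Bond orders are Wiberg bond orders in the IAO basis. The path has a single stage.

Two things are open now, height and position, and I take them in turn along the path, starting from the ring on the left. How high does the path go? The climb comes out as a barrier that comes to 22.1 kcal/mol above the minimum at the reactant end of the path, in electronic energy at B3LYP-D3(BJ)/def2-SVP in the gas phase. Beside it I note a barrier that comes to 37.8 kcal/mol above the minimum at the reactant end of the path, in electronic energy at ωB97M-V/def2-TZVP//B3LYP-D3(BJ)/def2-SVP in the gas phase.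

Where does the transition state lie? The transition state lies at 51% of the stretch of the path in which the bonds change, and judged by how far the bond changes have come, the transition state is late.

What do C2-S1 and C7-S1 look like at that spot? Once 51% of the stretch of the path in which the bonds change lies behind, the electronic energy at B3LYP-D3(BJ)/def2-SVP in the gas phase has come to 22.1 kcal/mol above the minimum at the reactant end of the path; C2-S1 measures 2.35 Å (bond order 0.32), C7-S1 measures 2.42 Å (0.28).

Further along, what has become of C2-S1 and C7-S1? Once 97% of that stretch lies behind, the energy has come to 13.7 kcal/mol; C2-S1 measures 2.88 Å (bond order 0.06), C7-S1 measures 2.83 Å (0.06).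

At 97% of that stretch the path is not yet at its end: the energy there lies 9.6 kcal/mol above the minimum at the product end of the path. The whole step carries a reaction energy of 4.1 kcal/mol between the minima at the two ends of the path, in electronic energy at B3LYP-D3(BJ)/def2-SVP in the gas phase. B3LYP-D3(BJ)/def2-SVP puts this step's reaction energy too low: on the same geometries ωB97M-V/def2-TZVP gives +16.4 kcal/mol.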